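Which bonds change in the step `[H]/N=C(/[C:4](C)=[O:6])[CH:9](C)[OH:8]>>[H]/N=C(/[CH:4](C)[OH:6])[C:9](C)=[O:8]`, and what barrier does the calculation give for it?

In this step, as in every member of its class, a carbon-hydrogen bond forms, a hydrogen-oxygen bond forms, a carbon-hydrogen bond breaks, a hydrogen-oxygen bond breaks, a carbon-oxygen single bond becomes a double bond and a carbon-oxygen double bond becomes a single bond; the members are steps that start from one molecule, all from two public data sets and recomputed here. The sorting looks at the changing bonds and at which of them share an atom, at nothing beyond in the molecule; the members hold up to 10 non-hydrogen atoms.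

C4-H9 and O6-H8 are the two bonds to make; C9-H9 and O8-H8 are the two to break. The reactant is an open chain of five carbons with an imine at its centre. The central carbon carries no label and is double-bonded to a nitrogen that bears one hydrogen. This carbon links C4 on one side to C9 on the other, and C4 and C9 are not bonded to each other. C4 is a ketone carbon: it bears a methyl group and a double bond to O6, and O6 bears no hydrogen. C9 is an alcohol carbon: it bears a methyl group, H9 and O8, and O8 bears H8. Two hydrogens change partner in this step: H9 passes from carbon to carbon, H8 from oxygen to oxygen. At the saddle point the reacting atoms C4, O6, H8, O8, C9 and H9 form a ring of six atoms. C9-O8 rises to a double bond and C4-O6 drops to a single bond. In the product C4 is the alcohol carbon, bearing the former H9 and a hydroxyl group, and C9 is the ketone carbon.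

On geometries from B3LYP-D3(BJ)/def2-SVP throughout: electronic energies in the gas phase, with barriers from the minimum at the reactant end of the path. 63.9 kcal/mol at M06-2X/def2-TZVP, 63.2 kcal/mol at ωB97M-V/def2-TZVP: this step's barrier moves by -0.7 kcal/mol between the two. The 80 steps of its class computed alike show -0.9 kcal/mol in the median for that change, eight of ten between -1.5 kcal/mol and -0.3 kcal/mol: this step lies inside that span. A next step of this class computed alike: its barrier at M06-2X/def2-TZVP plus the class's median, give or take 0.6 kcal/mol, is what to expect at ωB97M-V/def2-TZVP: it held in eight of ten or more of these steps. This step's own barriers, 63.9 kcal/mol at M06-2X/def2-TZVP and 63.2 kcal/mol at ωB97M-V/def2-TZVP, differ by 0.7 kcal/mol; with the median added the sum reads 63.0 kcal/mol and misses by 0.2 kcal/mol: within the allowance. The 80 steps counted include this step.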